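`c1ccc([C:5]2=[C:1](c3ncco3)[CH2:9][C:4](=[O:6])[CH2:3]2)cc1>>[O+:6]#[C-:4].c1ccc([C:5](=[CH2:3])[C:1](c2ncco2)=[CH2:9])cc1`

`FC(F)(F)[C:1]1=[C:5](c2ccccc2)[CH2:3][C:4](=[O:6])[CH2:9]1>>[O+:6]#[C-:4].FC(F)(F)[C:1]([C:5](c1ccccc1)=[CH2:3])=[CH2:9]`

Each of the two reactions drawn here, read from left to right, is a cheletropic loss of carbon monoxide from a cyclic ketone to a diene.

One change separates the two structures: the oxazol-2-yl member carries an oxazol-2-yl ring on C1, and the trifluoromethyl member carries a trifluoromethyl group on that same atom. Each reactant is a ketone built on a five-membered all-carbon ring. C4 is the carbonyl carbon, double-bonded to O6, and C3 and C9 are the methylene carbons on either side of it. The ring closes through C5 and C1, joined by the ring double bond, with C5 bonded to C3 and C1 bonded to C9. C5 carries a phenyl ring in both members. The oxazol-2-yl group is a five-membered ring holding one nitrogen and one oxygen, attached through the carbon that lies between those two; the trifluoromethyl group is one carbon bearing three fluorines.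

In both members two bonds break, C3-C4 and C9-C4. C5-C1 drops to a single bond. C3-C5 rises to a double bond, C1-C9 rises to a double bond, and C4-O6 rises to a triple bond. No drawn bond breaks at C1: it stands next to C9, one end of a breaking bond, and one atom removed from C4. The products are carbon monoxide, made up of C4 and O6, and an open-chain diene whose two methylene ends are C3 and C9.

The geometries come from B3LYP-D3(BJ)/def2-SVP for both kinds of energy, the harmonic frequencies from the same level; two barriers that lie 1.0 kcal/mol or less apart count as too close to call; the level B3LYP-D3(BJ)/def2-SVP and the gas phase hold for every barrier here; both members' barriers are counted from the reactant at its lowest located minimum; the zero-point-corrected energy is the electronic energy plus the zero-point energy of the harmonic vibrations. In electronic energy one finds a barrier of 56.8 kcal/mol for the oxazol-2-yl member and of 55.6 kcal/mol for the trifluoromethyl member: the trifluoromethyl member has the lower one, by 1.2 kcal/mol. The barriers in the zero-point-corrected energy are 54.3 kcal/mol for the oxazol-2-yl member and 53.2 kcal/mol for the trifluoromethyl member; the trifluoromethyl member's is the lower by 1.1 kcal/mol. The oxazol-2-yl member's barrier moves by -2.5 kcal/mol from electronic energy to the zero-point-corrected energy, the trifluoromethyl member's by -2.4 kcal/mol; the gap, the trifluoromethyl member's barrier less the oxazol-2-yl member's, goes from -1.2 kcal/mol to -1.1 kcal/mol: a move of 0.1 kcal/mol. With 320 pairs of 264 reactions of this class counted, 2.6 kcal/mol is the median size of a barrier's move and 0.1 kcal/mol that of a gap's; eight of ten gaps move by 0.2 kcal/mol or less; where the gap is called in electronic energy, in 131 pairs, the order holds in the zero-point-corrected energy in 125, turns in none and is too close to call in 6; the count holds this pair too. If a further pair of this class is in question, take the gap in electronic energy as the estimate of the gap in the zero-point-corrected energy, usually to within 0.2 kcal/mol; a barrier by itself moves by 2.6 kcal/mol in the median, at least twice as far as a gap (0.1 kcal/mol); these numbers leave aside how near the harmonic treatment comes to the truth. With 0.1 kcal/mol, the move of this pair's gap lies within the 0.2 kcal/mol that eight of ten keep; the order of the two holds, with the trifluoromethyl member the lower in electronic energy as in the zero-point-corrected energy.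

How often such an estimate holds was counted on some computed cases of the class; for further cases it may hold less often.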